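`CO[C:7](=[O:4])[CH-:3][N+:6]#[C:5]c1ccc(F)cc1`

What happens to this ring closure when the 4-fluorophenyl group on C5 is replaced by an isopropyl group?

Start with what both reactions share. Here is the 4-fluorophenyl reaction, with labels on the reacting atoms: `CO[C:7](=[O:4])[CH-:3][N+:6]#[C:5]c1ccc(F)cc1>>CO[c:7]1[o:4][c:5](-c2ccc(F)cc2)[n:6][cH:3]1`. The isopropyl reaction is drawn with the same labels and the same reacting core. In both reactants, C3 carries a formal negative charge and sits between the ester carbon C7 and N6. N6 carries a formal positive charge and is triple-bonded to C5, and O4 is the carbonyl oxygen of the ester group on C7.

Now read the drawing from left to right. O4 ends up bonded to C5, and C5-O4 is the bond that forms. In the drawn product, C7-O4 drops to a single bond, C3-C7 rises to a double bond, and C5-N6 is drawn double where it was triple. Each product holds a five-membered ring.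

The group that varies stands directly on C5, an atom that gains a bond. It sits on a reacting atom, then, and two questions are open. What does the exchange do to the barrier? What does it do at the transition state?

Take the barrier now. Energies are given in electronic energy at ωB97M-V/def2-TZVP//B3LYP-D3(BJ)/def2-SVP in the gas phase and a barrier is counted from the reactant at its lowest located minimum, unless something else is named. In the calculation, going from the 4-fluorophenyl member to the isopropyl member lowers the barrier in electronic energy above the reactant at its lowest located minimum at ωB97M-V/def2-TZVP//B3LYP-D3(BJ)/def2-SVP in the gas phase by 1.9 kcal/mol, from 7.2 kcal/mol to 5.3 kcal/mol.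

Next come the two transition states, with one convention to fix: the bond orders are of Wiberg's kind, in the IAO basis, at B3LYP-D3(BJ)/def2-SVP. Placed on the path, the transition state is early in both members. The varied group stands on C5. The bond to look at next is C5-O4. How long is it at each saddle point? C5-O4 at the transition state of the isopropyl member, 2.20 Å, is shorter than that bond at the transition state of the 4-fluorophenyl member, 2.26 Å.

Where does each step end? The reaction energy in electronic energy between the reactant and the product, each at its lowest located minimum at ωB97M-V/def2-TZVP//B3LYP-D3(BJ)/def2-SVP in the gas phase for the isopropyl member, -29.4 kcal/mol, is higher than that for the 4-fluorophenyl member, -30.7 kcal/mol.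

The two barriers can also be read at the level of the geometries: the barrier in electronic energy above the reactant at its lowest located minimum at B3LYP-D3(BJ)/def2-SVP in the gas phase for the 4-fluorophenyl member, 7.1 kcal/mol, and that for the isopropyl member, 7.1 kcal/mol, are about the same.

And the C5-O4 distance at the transition state, does it go along with the barrier in this pair?

In this pair the lower barrier in electronic energy above the reactant at its lowest located minimum at ωB97M-V/def2-TZVP//B3LYP-D3(BJ)/def2-SVP in the gas phase goes with the shorter C5-O4 distance at the transition state.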